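The forecaster could see the structures and the bonds that change, and it could see no number from the calculation. You get the same view: `C1CC1Nc1nc(-c2ccc[c:7](c2F)[O-:1])c2c(N)c(sc2n1)C(=O)N.c1cc([CH2:9][Br:2])ccc1F>>c1cc([CH2:9][O:1][c:7]2cccc(-c3nc(NC4CC4)nc4c3c(N)c(s4)C(N)=O)c2F)ccc1F.[Br-:2]`

Read the drawing with me. The substrate is a thiophene ring fused to a pyrimidine ring, and it carries a carboxamide group, an amino group and a cyclopropylamino group. Its fluorinated aryl ring bears O1 on C7, and the formal negative charge sits on O1. In the fluorobenzyl bromide, C9 is a methylene carbon between the ring and Br2. On the right, O1 is bonded to C9 and bromide stands alone. So O1-C9 forms and C9-Br2 breaks.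

In kind, the step is a displacement of halide from an alkyl halide by an aryloxide.

What did the forecaster make of this? The forecaster reasoned that the ring fluorine and the fused rings would make O1 less basic than in a plain phenoxide, and that this should raise the barrier slightly. It expected the fluorine next to O1 to add a little repulsion. The forecaster judged C9 an open benzylic carbon whose ring would help at the transition state. The forecaster argued that bromide should be an excellent leaving group. It expected C9-Br2 to be stretched and O1-C9 to be long at the transition state. The forecaster concluded with a figure for the barrier and a length for each of the two bonds.

So what comes out of the calculation?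

Coordinates and energies stem from the neural network potential OrbMol v2.

Gas-phase free energy (298 K, 1 atm, Grimme's treatment of low modes) is meant, measured from the two partners' complex, unless noted.

How high is the climb? You are looking at a barrier of 13.4 kcal/mol. The blind forecast of 11.0 kcal/mol for the barrier proved 2.4 kcal/mol too low. The path was traced from a single initial conformer.

Now look at the transition state itself. It has O1-C9-Br2 at 165° at the saddle. GFN2-xTB provided the Wiberg bond orders and the charges. How far have the bonds changed there? You find a bond order of 0.28 for O1-C9 at the saddle and a bond order of 0.48 for C9-Br2, beside a bond order of 1.34 for C7-O1. And the charge? The substrate has given up charge at the saddle point, and the fluorobenzyl bromide has taken up charge at the transition state.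

Take O1-C9. You have O1-C9 of length 1.45 Å in the path's last minimum, and beside it O1-C9 measuring 2.08 Å at the saddle. The guess of 2.08 Å for O1-C9 came out right to the printed digit.

And C9-Br2? Here you compare C9-Br2 measuring 1.99 Å at the start of the path with C9-Br2 measuring 2.49 Å in the transition state. The forecast of 2.32 Å for C9-Br2 proved 0.17 Å too short. The potential was trained to match ωB97M-V/def2-TZVPD.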